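In the nitrone `CC(C)(C)[N+:7](=[CH2:2])[O-:1]`, N7 bears a tert-butyl group and a formal positive charge; it is joined to O1, which bears a formal negative charge, and by a double bond to the methylene carbon C2. In the alkyne `N#CC[C:6]#[CH:9]`, the triple bond joins C9, a terminal carbon with one hydrogen, to C6, which bears a side chain in which one methylene separates C6 from the cyano group. The product side is the single molecule `CC(C)(C)[N:7]1[CH2:2][C:6](CC#N)=[CH:9][O:1]1`. As drawn, from left to right, this step is a 1,3-dipolar cycloaddition of a nitrone to an alkyne. Two bonds are new in the product. C2-C6 forms between the methylene carbon of the nitrone and the alkyne carbon with the side chain. O1-C9 forms between the nitrone oxygen and the terminal alkyne carbon. C2-N7 drops to a single bond, and C6-C9, drawn triple in the alkyne, is drawn double in the product. The formal charges on N7 and O1 are gone from the drawing. The new bonds close a five-membered ring, which runs from O1 through N7, C2, C6 and C9 back to O1. By reaction energy is meant the difference between the separate, relaxed molecules of the two sides; the energies are electronic, in the gas phase; both levels are run on one set of geometries, from B3LYP-D3(BJ)/def2-SVP. At M06-2X/def2-TZVP this step's reaction energy is -49.9 kcal/mol; at ωB97M-V/def2-TZVP it is -52.3 kcal/mol; the shift is -2.4 kcal/mol. Within the class, over 416 counted steps, shifts run from -3.7 kcal/mol to -1.9 kcal/mol in eight cases of ten, with a median of -2.8 kcal/mol; this step, one of those counted, lies inside that span. With a further step of this class in hand, the class's rule gives its reaction energy at ωB97M-V/def2-TZVP as the one at M06-2X/def2-TZVP less 2.8 kcal/mol; the margin is 0.9 kcal/mol, that span's farthest reach from its median; what the margin covers is the shift's spread among the counted steps, not the error of either level. Worked on this step, -49.9 kcal/mol less 2.8 kcal/mol makes -52.7 kcal/mol, where ωB97M-V/def2-TZVP gives -52.3 kcal/mol, 0.4 kcal/mol away, inside the margin.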